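Which bonds change when these two ketenes become one molecule, and which groups stand at the atoms that react?

Start with the groups on and next to the reacting atoms, in the reaction as drawn: `C[C:6](C)=[C:8]=O.CC(Cl)=[C:7]=[O:2]>>C/C(Cl)=[C:7]1\[C:6](C)(C)[C:8](=O)[O:2]1`. As drawn, from left to right, this step is a [2+2] cycloaddition of two ketenes to a 4-alkylidene beta-lactone (the diketene type).

Take the ketene on the left. Its end carbon, C6, carries two methyl groups, and C8 is the central carbon of the ketene unit. The oxygen on C8 has no label in the drawing, and the oxygen that gains a bond is the one in the other ketene. In that partner, C7 is the central carbon and O2 is the oxygen double-bonded to it. The carbon next to C7 bears a chlorine atom and a methyl group, which places the chlorine one atom away from the reacting carbon.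

On the product side there is one molecule. C6-C7 forms, a new carbon-carbon bond between the carbon with the two methyl groups and the central carbon of the chlorinated ketene. C8-O2 forms, a new carbon-oxygen bond between the central carbon of the left ketene and the oxygen of its partner. C6-C8 drops to a single bond, and C7-O2 drops to a single bond. The atoms C6, C7, O2 and C8 make up a four-membered ring, and the chlorine-bearing carbon lies outside it, attached to C7.

The geometries, the harmonic frequencies and the energies all come from one level, B3LYP-D3(BJ)/def2-SVP in the gas phase; in this class two molecules become one; a reaction energy here is the product side's energy less the reactant side's, taken between the separate, relaxed molecules of the two sides; 298.15 K, every species an ideal gas at 1 atm. In electronic energy the reaction energy is -38.6 kcal/mol, in free energy -21.4 kcal/mol: this step's correction comes to +17.2 kcal/mol. By itself the entropy term is +14.6 kcal/mol: of two molecules' translation and rotation only one molecule's is left in the product; the remaining +2.6 kcal/mol of the correction comes from zero-point energy and thermal enthalpy. Over 22,021 computed steps of every class in which two molecules become one (up to 28 non-hydrogen atoms), the corrections centre on a median of +18.1 kcal/mol, with four in five between +16.1 kcal/mol and +19.7 kcal/mol; a step of an unknown class can go by this: add 18.1 kcal/mol to its electronic reaction energy, give or take 2.0 kcal/mol. That margin comes from the classes counted, most of them cycloadditions, and does not hold for every class: many steps that join two molecules add only about 15 kcal/mol. Set apart as this class, 134 counted steps show a median correction of +17.4 kcal/mol, with +16.9 kcal/mol to +18.1 kcal/mol for four in five; this step's own correction lies inside that range. Knowing the class sharpens the estimate: add 17.4 kcal/mol to the electronic reaction energy of a further step to reach the one in free energy, margin 0.7 kcal/mol (how far that range reaches from its median); it is the correction's spread that the margin measures: how accurate the reaction energy is at this level is another matter. On this step, by the count of molecules alone, -38.6 kcal/mol plus 18.1 kcal/mol gives -20.5 kcal/mol, 0.9 kcal/mol from the computed -21.4 kcal/mol: inside the count's margin of 2.0 kcal/mol. Worked with the class's median, -38.6 kcal/mol plus 17.4 kcal/mol comes to -21.2 kcal/mol, 0.2 kcal/mol from the computed -21.4 kcal/mol, inside the class's margin of 0.7 kcal/mol; here the class's rule comes nearer.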